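`C[N+:9](C)([O-:7])[CH2:6][C:5]#[C:3]c1cccnc1`

Two methyl groups and the oxygen O7 sit on the nitrogen N9 of the reactant, and a pyridine ring sits on the alkyne carbon C3 at the other end of the three-carbon chain from N9: `C[N+:9](C)([O-:7])[CH2:6][C:5]#[C:3]c1cccnc1>>C[N:9](C)[O:7][C:3](c1cccnc1)=[C:5]=[CH2:6]`. The step drawn here, read from left to right, is a [2,3] shift of propargylamine N-oxides to O-allenyl hydroxylamines. In the reactant N9 carries a positive formal charge and O7 a negative one, and N9 is bonded to the methylene carbon C6, which is joined to the alkyne carbon C5. C3 and C5 share the triple bond, and neither bears a hydrogen. The pyridine ring is attached through a ring carbon with one ring atom between it and the ring nitrogen. Between the two structures C3-O7 forms and C6-N9 breaks. C5-C6 rises to a double bond, and C3-C5 is drawn as a double bond in the product. The product is an allene with C5 as its central carbon and C6 as its methylene end. At C3 of the product O7 stands beside the pyridine ring. In the product O7 links C3 to N9, and both O7 and N9 are formally neutral. One level serves throughout, B3LYP-D3(BJ)/def2-SVP, and the energies are electronic; every barrier is taken from the reactant at its lowest located minimum; nothing was optimised in a solvent model: the gas-phase geometries are kept, and the energy in such a model is computed on them as they are. From a conductor-like polarizable continuum model of acetonitrile to the SMD (solvation model based on density) continuum model of acetonitrile this step's barrier goes from 16.4 kcal/mol to 14.9 kcal/mol: a change of -1.5 kcal/mol. Looking at all 36 counted steps of this class, the median of the shifts is -1.1 kcal/mol, and -1.7 kcal/mol to -0.8 kcal/mol is the span of eight in ten; this step belongs to those counted and lies within that span. Where a further step of this class comes in, the barrier in the conductor-like model of acetonitrile less 1.1 kcal/mol serves as the estimate of the one in the SMD model of acetonitrile, the margin being 0.6 kcal/mol, the span's greatest distance from the median; that margin is on the change of model alone; at 0.6 kcal/mol the margin is over half of the median's 1.1 kcal/mol: the rule says which way the barrier shifts rather than how far. This step's barrier by the rule is 16.4 kcal/mol less 1.1 kcal/mol, which is 15.3 kcal/mol; the calculation in the SMD model of acetonitrile gives 14.9 kcal/mol, a distance of 0.4 kcal/mol, inside the margin; had nothing been taken off, 1.5 kcal/mol would lie between the two. On the same geometries the more reliable ωB97M-V/def2-TZVP puts this step's gas-phase barrier 9.8 kcal/mol higher than B3LYP-D3(BJ)/def2-SVP does.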